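What stands on and next to the reacting atoms? The step as drawn is `c1c[c:9]([N:3]=[N+:4]=[N-:1])[n:7]cc1C1CC1>>c1c[c:9]2[n:3][n:4][n:1][n:7]2cc1C1CC1`. C9 is a carbon of the pyridine ring, and it carries the azide group through N3. N7 is the ring nitrogen right beside C9, and it carries no substituent. The azide group is a chain of three nitrogens: N3 on the ring carbon, N4 in the middle with a formal positive charge, and N1 at the free end with a formal negative charge. The cyclopropyl group stands para to C9, with one ring carbon between it and N7, so it sits on none of the reacting atoms.

Which two atoms are joined? The atoms C9, N3, N4 and N1 form an open chain that starts at the ring, and N7 is bonded to C9. A bond from N1 to N7 therefore closes a ring of five atoms: C9, N3, N4, N1 and N7.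

What does the product look like? Reactant and product hold the same atoms, so this is a ring closure within one molecule, and nothing leaves. The product has a five-membered ring of one carbon and four nitrogens, fused to the six-membered ring. The two rings share C9 and N7. N7 has two neighbours in the reactant and three in the product. The formal charges of the azide group are gone from the product as drawn, and the cyclopropyl group stays on its carbon.

How high is the pass between these two structures?

Energies are electronic, at B3LYP-D3(BJ)/def2-SVP; the barrier is counted from the minimum at the reactant end of the path; each number in a solvent rests on single points at the gas-phase geometries and is set against the gas phase; 0.5 kcal/mol or less counts as about the same. For the closure of N7-N1 the calculation gives a barrier of 20.7 kcal/mol in the gas phase. Acetonitrile lowers the barrier by 1.7 kcal/mol in the conductor-like model and lowers it by 2.5 kcal/mol in SMD. Toluene lowers the barrier by 0.9 kcal/mol in the conductor-like model and lowers it by 1.6 kcal/mol in SMD. Acetonitrile leaves the barrier 0.8 kcal/mol below where toluene leaves it, both in the conductor-like model.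

Which atoms take part in the change along this path?

The charges are IAO charges. The labelled atoms are the ring nitrogen N7, the ring carbon C9 and the azide nitrogens N3, N4 and N1, and the bonds that change at them are N7-N1, which is the new bond, C9-N3 and N4-N1. At the transition state the labelled atoms bear 0.38 e less charge, signs aside, than at the reactant end of the path. Of every 100 steps computed alike whose labelled atoms bear over 0.10 e less charge, signs aside, at the transition state, acetonitrile in the conductor-like model lowers the barrier in 31, leaves it about the same in 36 and raises it in 33: this step is one of the 31 with the lower barrier; in SMD acetonitrile lowers this step's barrier.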